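`C/[N:8]=[N:5]/[N:4](C)[CH2:6]O`

What becomes of the hydroxymethyl group in this step, and how high is the barrier to it?

Let us begin with the drawing, where a chain of three nitrogens carries a methyl group at each end and a hydroxymethyl group on its branching nitrogen, N4: `C/[N:8]=[N:5]/[N:4](C)[CH2:6]O>>C/[N:8]=[N+:5](/[N-:4]C)[CH2:6]O`. What changes in this step is this: a carbon-nitrogen bond forms and a carbon-nitrogen bond breaks; the class of this step holds steps that start from one molecule, taken from two public data sets and computed anew, that share one pattern of such changes with it. Of a structure only the changing bonds, and which of them have an atom in common, decide on membership; 9 non-hydrogen atoms is the largest member's size.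

Now take the reactant atom by atom. It is a single neutral molecule with an open chain running from N8 through N5 to N4. N8 bears a methyl group and is joined to N5 by a double bond. N5 bears no carbon group at all: its only neighbours are N8 and N4, and a single bond links it to N4. N4 has three neighbours, namely N5, a methyl group and the methylene carbon C6. C6 bears a hydroxyl group and two hydrogens, and it is the one carbon that takes part in the change. Its two nitrogen partners, N4 and N5, are directly bonded to each other. In this single step, C6-N4 breaks and C6-N5 forms. The new bond places the hydroxymethyl group on N5, which now bears a formal positive charge, while N4 keeps its methyl group and bears a formal negative charge.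

In this class one molecule passes through the saddle point; level, geometries and harmonic frequencies: B3LYP-D3(BJ)/def2-SVP; an ideal gas, 298.15 K, 1 atm; barriers count from the minimum at the reactant end of the path. From electronic to Gibbs free energy a barrier adds three changes: zero-point energy, thermal enthalpy, and entropy times minus the temperature. This step's barrier is 69.5 kcal/mol in electronic energy and 67.5 kcal/mol in free energy: a correction of -2.0 kcal/mol. 49 steps of the class are counted: their median correction is -1.8 kcal/mol, and four of five run from -3.2 kcal/mol to -1.0 kcal/mol; this step's correction lies inside that range. For a further step of the class: its electronic barrier less 1.8 kcal/mol, margin 1.4 kcal/mol: enough in at least four of five counted steps. Here: 69.5 kcal/mol less 1.8 kcal/mol leaves 67.7 kcal/mol, against 67.5 kcal/mol computed: 0.2 kcal/mol apart, inside the margin.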